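What the forecaster could see was limited to the drawn structures, the bonds that change, the level and the medium; no computed energy, length or bond order was available to it. The reaction is `CC[C:4]([CH:9]=[CH2:7])=[CH2:8].COC(=O)[CH:3]=[CH2:5]>>CC[C:4]1=[CH:9][CH2:7][CH2:5][C@@H:3](C(=O)OC)[CH2:8]1`. For naming the two molecules, partner A is `[CH2:7]=[CH:9][C:4](=[CH2:8])CC`, which bears C4, C7, C8 and C9, and partner B is `[CH2:5]=[CH:3]C(=O)OC`, which bears C3 and C5. As drawn, partner A carries an ethyl group on C4, and partner B carries its methyl ester group on C3, while C5 is an unsubstituted methylene end. Two new bonds close a six-membered ring in the product: C7-C5 forms and C8-C3 forms. In the drawn structures C7-C9, C4-C8 and C5-C3 each drop to a single bond, and C9-C4 rises to a double bond. The reacting atoms form a ring of six atoms at the transition state, which is of the endo type, with the ester carbonyl group s-cis to the C5-C3 double bond.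

From this the forecaster reasoned that the ester group pulls electron density out of the double bond of partner B, and that this would give C5 the greater weight in the empty orbital. It expected C7-C5 to be the more developed of the two new bonds at the saddle point. The forecaster thought C3 to be less electrophilic, so it expected C8-C3 to be the longer contact there. On the barrier, the forecaster argued that the ethyl group should help a little as a weak donor, but that it should probably direct the greater weight in the filled orbital to C8. Pairing C8 with C3 was thought to be the electronically less good regiochemistry, so the barrier should stand somewhat above that of the best pathway for this pair. The forecaster pictured both new bonds as still distant from their final lengths, and it reasoned that a cycloaddition releasing energy should have its saddle point on the reactant side of the path.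

The geometry comes before the energies. In the optimised saddle point the bond at the unsubstituted end of partner B is found as C7-C5 at 2.11 Å at the transition state, against C7-C5 at 1.53 Å at the product end of the path. On this distance, the blind forecast of 2.10 Å for C7-C5 at the transition state was 0.01 Å too short, which counts as a hit. The bond to the ester-bearing carbon appears as C8-C3 at 2.42 Å. The forecast of 2.55 Å for C8-C3 was 0.13 Å too long, which counts as a hit. The motion across the saddle point is characterised by a single imaginary frequency of 453i cm-1, and of the stretching of the two forming bonds in the imaginary mode, C7-C5 makes up 63%.

How far the electronic reorganisation has come is a separate question from the distances, and it needs a convention: charges are IAO charges and bond orders are Wiberg bond orders in the IAO basis, at B3LYP-D3(BJ)/def2-SVP. By that measure C7-C5 has made 43% of its change in bond order at the transition state, and C8-C3 has made 27% of its change in bond order. For the pair as a whole, on average the two forming bonds stand at 35% of their change in bond order. Regarding the place of the saddle point on the path, the blind forecast that the transition state would be early holds: the saddle point is early.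

The energies remain, and their convention must be fixed too: the level is ωB97M-V/def2-TZVP//B3LYP-D3(BJ)/def2-SVP in the gas phase and the energies are given in electronic energy, unless something else is named; a barrier is counted from the separated molecules. The orbital energies of the separate partners frame the approach, in that the gap from the HOMO of partner A to the LUMO of partner B at B3LYP-D3(BJ)/def2-SVP, 5.0 eV, is smaller than the gap from the HOMO of partner B to the LUMO of partner A at B3LYP-D3(BJ)/def2-SVP, 6.9 eV. At the geometry level, bringing the two molecules into their saddle-point shapes has a cost, and the electronic distortion energy of partner A at B3LYP-D3(BJ)/def2-SVP in the gas phase, 18.8 kcal/mol, is larger than that of partner B, 9.0 kcal/mol. Set against that cost is an electronic interaction energy of -18.7 kcal/mol between the two distorted partners at the transition state at B3LYP-D3(BJ)/def2-SVP in the gas phase. The same level yields a barrier of 9.0 kcal/mol in electronic energy above the separated molecules at B3LYP-D3(BJ)/def2-SVP in the gas phase. The ring closure as a whole is described by a reaction energy in electronic energy between the separate, relaxed molecules of the two sides at ωB97M-V/def2-TZVP//B3LYP-D3(BJ)/def2-SVP in the gas phase that comes to -47.2 kcal/mol. The refined single-point energy on the same geometry leads to a barrier of 16.4 kcal/mol in electronic energy above the separated molecules at ωB97M-V/def2-TZVP//B3LYP-D3(BJ)/def2-SVP in the gas phase. Against this value, the blind forecast of 18.5 kcal/mol for the barrier in electronic energy above the separated molecules at ωB97M-V/def2-TZVP//B3LYP-D3(BJ)/def2-SVP in the gas phase was 2.1 kcal/mol too high.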